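What is the barrier of the step `N[NH:8][CH:3]=[CH2:5].O=[C:9]=[NH:4]>>N/[N:8]=[CH:3]\[CH2:5][C:9](=O)[NH2:4]` in two kinds of calculation, and what carries over from it to a next step of its class? What changes in this step is this: a carbon-carbon bond forms, a hydrogen-nitrogen bond forms, a hydrogen-nitrogen bond breaks, a carbon-nitrogen single bond becomes a double bond, a carbon-carbon double bond becomes a single bond and a carbon-nitrogen double bond becomes a single bond; the class of this step holds steps that start from two molecules, taken from a public data set and computed anew, that share one pattern of such changes with it. The sorting looks at the changing bonds and at which of them share an atom, at nothing beyond in the molecules; the members hold up to 10 non-hydrogen atoms.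

Vinylhydrazine, `[CH2:5]=[CH:3][NH:8]N`, carries three groups on N8: an amino group, the hydrogen H8 and a vinyl group. The inner vinyl carbon C3 bears one hydrogen and is doubly bonded to C5, a methylene end. Isocyanic acid, `[NH:4]=[C:9]=O`, has a central carbon C9 that bears a doubly bonded oxygen and is doubly bonded to N4, and N4 carries one hydrogen. Between the two molecules, C5-C9 forms, joining the methylene end to the central carbon. The hydrogen H8 passes from one nitrogen to the other: N8-H8 breaks and N4-H8 forms. In the vinylhydrazine part, C5-C3 drops to a single bond and C3-N8 rises to a double bond. In the isocyanic acid part, C9-N4 drops to a single bond. At the saddle point the reacting atoms form a ring of six atoms. The product, `N/[N:8]=[CH:3]\[CH2:5][C:9]([NH2:4])=O`, is an open chain: C5 is now a methylene group between C3 and C9, C9 heads an amide group with two hydrogens on N4, and N8 bears the amino group and the double bond to C3.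

Counted from the separated molecules: electronic energies, gas phase, geometries from B3LYP-D3(BJ)/def2-SVP throughout. 34.9 kcal/mol at B3LYP/def2-SVP, 29.7 kcal/mol at B3LYP-D3(BJ)/def2-SVP: this step's barrier moves by -5.2 kcal/mol between the two. Over 34 steps of the class, computed alike, that change has a median of -7.0 kcal/mol; its middle eight tenths run from -7.8 kcal/mol to -5.3 kcal/mol: this step lies over the upper end of that span. What carries over to a next step computed alike is the barrier at B3LYP/def2-SVP plus the class's median, with an allowance of 1.7 kcal/mol, as an estimate of the barrier at B3LYP-D3(BJ)/def2-SVP: of the steps counted, eight of ten or more bear that out. This step's own barriers, 34.9 kcal/mol at B3LYP/def2-SVP and 29.7 kcal/mol at B3LYP-D3(BJ)/def2-SVP, differ by 5.2 kcal/mol; the class's median added gives a sum of 27.9 kcal/mol, 1.8 kcal/mol away: outside the allowance. This step is one of the 34 steps counted.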